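In the alcohol `[CH3:6][OH:3]`, C6 carries three hydrogens, H6 among them, and O3 carries H3. In the imine `C[C:4](C)=[N:8]c1cccc(C#N)c1`, C4 carries two methyl groups and is double-bonded to N8, and N8 carries a benzene ring with a cyano group in the meta position.

The drawn step is `[CH3:6][OH:3].C[C:4](C)=[N:8]c1cccc(C#N)c1>>[CH2:6]=[O:3].C[CH:4](C)[NH:8]c1cccc(C#N)c1`. The step drawn here, read from left to right, is an uncatalysed transfer of two hydrogens from an alcohol to an imine. H6 passes from C6 to C4, and H3 passes from O3 to N8. The bonds H6-C4 and H3-N8 form, and the bonds H6-C6 and O3-H3 break. C6-O3 rises to a double bond, and C4-N8 drops to a single bond.

All of this passes through one saddle point. How high does it stand? Does its height depend on the kind of energy? From where should the climb be counted? And where does the step end?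

The height comes first. What follows is electronic energy at ωB97M-V/def2-TZVP on geometries from B3LYP-D3(BJ)/def2-SVP in the gas phase wherever nothing else is named, with each barrier counted from the separated molecules. On that footing, the step has a barrier in electronic energy above the separated molecules at ωB97M-V/def2-TZVP//B3LYP-D3(BJ)/def2-SVP in the gas phase that comes to 31.0 kcal/mol.

What happens to that figure as the kind of energy changes? Zero-point energy is the first addition to the bare electronic energy. The step then has a barrier in electronic energy with zero-point energy above the separated molecules at ωB97M-V/def2-TZVP//B3LYP-D3(BJ)/def2-SVP in the gas phase that comes to 30.3 kcal/mol. Enthalpy is the next kind, and here the calculation finds a barrier in enthalpy above the separated molecules at ωB97M-V/def2-TZVP//B3LYP-D3(BJ)/def2-SVP in the gas phase that comes to 28.9 kcal/mol. Free energy comes after enthalpy, with a barrier in free energy (harmonic, 1 atm) above the separated molecules at ωB97M-V/def2-TZVP//B3LYP-D3(BJ)/def2-SVP in the gas phase that comes to 43.2 kcal/mol. A different treatment of the low modes brings a barrier in free energy (low modes after Grimme, 1 atm) above the separated molecules at ωB97M-V/def2-TZVP//B3LYP-D3(BJ)/def2-SVP in the gas phase that comes to 43.3 kcal/mol.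

One choice remains within free energy. For a dissolved species, the standard state of a free energy is the reference concentration at which that species is counted. With the new reference, the harmonic treatment brings a barrier in free energy (harmonic, 1 M) above the separated molecules at ωB97M-V/def2-TZVP//B3LYP-D3(BJ)/def2-SVP in the gas phase that comes to 41.4 kcal/mol. The treatment after Grimme brings a barrier in free energy (low modes after Grimme, 1 M) above the separated molecules at ωB97M-V/def2-TZVP//B3LYP-D3(BJ)/def2-SVP in the gas phase that comes to 41.4 kcal/mol.

That settles the kind of energy, and the starting point is the next question. Counted from the complex that the alcohol and the imine form, the step has a barrier in electronic energy above the complex of the two partners at ωB97M-V/def2-TZVP//B3LYP-D3(BJ)/def2-SVP in the gas phase that comes to 38.5 kcal/mol. The same starting point carries a barrier in free energy (harmonic, 1 atm) above the complex of the two partners at ωB97M-V/def2-TZVP//B3LYP-D3(BJ)/def2-SVP in the gas phase that comes to 38.8 kcal/mol.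

How far apart do the two zeros lie? Counted from the complex of the two partners the barrier in electronic energy at B3LYP-D3(BJ)/def2-SVP in the gas phase is 12.4 kcal/mol higher than counted from the separated molecules. Keep basis-set superposition in mind: with a double-zeta basis, partners that sit close use each other's basis functions, so the complex and the saddle point both come out a few kcal/mol too low relative to the separated molecules.

Where does the step lead? Its products are `C=O` and `CC(C)Nc1cccc(C#N)c1`. The path has a 0.8 kcal/mol reaction energy in electronic energy between the minima at the two ends of the path at B3LYP-D3(BJ)/def2-SVP in the gas phase. The path also has a 1.3 kcal/mol reaction energy in electronic energy between the minima at the two ends of the path at ωB97M-V/def2-TZVP//B3LYP-D3(BJ)/def2-SVP in the gas phase.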